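Groups on the reacting atoms first, reading `C[C:3]1=[N+:7]([O-:6])CCC1.C[N:8]=[CH2:9]>>C[C@:3]12CCC[N:7]1[O:6][CH2:9][N:8]2C`: in the nitrone, C3 carries a methyl group and a ring methylene, and N7 carries O6 and a ring methylene of its own. In the imine, N8 carries a methyl group and C9 is a methylene end. The step drawn here, read from left to right, is a 1,3-dipolar cycloaddition of a nitrone to an imine.

The nitrone `C[C:3]1=[N+:7]([O-:6])CCC1` is a five-membered ring of C3, N7 and three methylene carbons, with C3-N7 drawn double, a formal positive charge on N7 and a formal negative charge on O6. The imine `[CH2:9]=[N:8]C` has N8-C9 drawn double. Two bonds form: C3-N8 and O6-C9. C3-N7 drops to a single bond, and so does N8-C9. The product `C[N:8]1[CH2:9][O:6][N:7]2CCC[C@:3]12C` is drawn with no formal charges. In it, C3 bears the methyl group, the ring methylene, N7 and N8, and it is a stereocentre drawn with one configuration. C9 sits between O6 and N8, and the new ring of C3, N8, C9, O6 and N7 shares C3-N7 with the nitrone's ring.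

Every barrier here is an electronic energy at B3LYP-D3(BJ)/def2-SVP; nothing was optimised in a solvent model: the gas-phase geometries are kept, and the energy in such a model is computed on them as they are; a barrier is counted from the separated molecules. This step's barrier is 8.0 kcal/mol in the gas phase and 10.0 kcal/mol in a conductor-like polarizable continuum model of toluene, a shift of +2.0 kcal/mol with the change of medium. Looking at all 63 counted steps of this class, eight of ten shifts lie from +1.2 kcal/mol to +2.5 kcal/mol, around a median of +1.9 kcal/mol; this step belongs to those counted and lies within that span. For a further step that belongs to this class, the barrier in the conductor-like model of toluene is estimated as the one in the gas phase plus 1.9 kcal/mol; the margin that goes with the estimate is 0.7 kcal/mol, the farthest that the span runs from its median; what the margin covers is the shift's spread among the counted steps, not a model's error. On the present step 8.0 kcal/mol plus 1.9 kcal/mol comes out at 9.9 kcal/mol; in the conductor-like model of toluene the calculation finds 10.0 kcal/mol, and that leaves 0.1 kcal/mol, inside the margin; the barrier in the gas phase, left as it is, lies 2.0 kcal/mol from the value computed in the conductor-like model of toluene.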